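`N[CH:7]1C[CH:5]1[C:1](O)=[O:3]`

Two bonds carry this rearrangement: C7-O3 forms and C5-C7 breaks. In the reactant `N[CH:7]1C[CH:5]1[C:1](O)=[O:3]`, C5 and C7 are neighbours in a three-membered carbon ring; C7 bears the amino group, and C5 bears the carboxylic acid group, whose carbon is C1 and whose carbonyl oxygen is O3. In the product `N[CH:7]1C[CH:5]=[C:1](O)[O:3]1`, O3 is bonded to C7, and a five-membered ring holding one oxygen atom has taken the place of the small carbon ring. The drawn structures show two further changes. C5-C1 rises to a double bond, and C1-O3 drops to a single bond. At the saddle point the reacting atoms C7, C5, C1 and O3 form a ring of four atoms.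

The saddle point and the minima on both sides of it were optimised at B3LYP-D3(BJ)/def2-SVP; every other level enters as a single point on those geometries. How high is the barrier, and how does the number differ with the level at which it is evaluated? A convention is needed at this point: what follows is electronic energy at B3LYP-D3(BJ)/def2-SVP in the gas phase wherever nothing else is named, with each barrier counted from the minimum at the reactant end of the path.

The shifts come next, one level at a time. With the dispersion correction left out, going from B3LYP-D3(BJ)/def2-SVP to B3LYP/def2-SVP//B3LYP-D3(BJ)/def2-SVP, in electronic energy in the gas phase, moves the barrier, counted from the minimum at the reactant end of the path, by 0.7 kcal/mol, which counts as about the same. For the next level in the series, going from B3LYP-D3(BJ)/def2-SVP to M06-2X/def2-TZVP//B3LYP-D3(BJ)/def2-SVP, in electronic energy in the gas phase, raises the barrier, counted from the minimum at the reactant end of the path, by 5.0 kcal/mol. For the remaining level, going from B3LYP-D3(BJ)/def2-SVP to ωB97M-V/def2-TZVP//B3LYP-D3(BJ)/def2-SVP, in electronic energy in the gas phase, raises the barrier, counted from the minimum at the reactant end of the path, by 3.0 kcal/mol.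

The barriers themselves are taken in the same order of levels. In the calculation, on the geometries optimised at B3LYP-D3(BJ)/def2-SVP, the saddle point's and those of the minima on both sides, the barrier in electronic energy above the minimum at the reactant end of the path in the gas phase comes to 35.3 kcal/mol at B3LYP-D3(BJ)/def2-SVP, 36.0 kcal/mol at B3LYP/def2-SVP, 40.2 kcal/mol at M06-2X/def2-TZVP and 38.2 kcal/mol at ωB97M-V/def2-TZVP.

What remains is the energy of the product relative to the reactant. At the geometry's own level the calculation finds a 7.0 kcal/mol reaction energy in electronic energy between the minima at the two ends of the path at B3LYP-D3(BJ)/def2-SVP in the gas phase. The single point lacking the dispersion correction yields a 7.6 kcal/mol reaction energy in electronic energy between the minima at the two ends of the path at B3LYP/def2-SVP//B3LYP-D3(BJ)/def2-SVP in the gas phase. The third level returns a 7.6 kcal/mol reaction energy in electronic energy between the minima at the two ends of the path at M06-2X/def2-TZVP//B3LYP-D3(BJ)/def2-SVP in the gas phase. The fourth level has a 6.5 kcal/mol reaction energy in electronic energy between the minima at the two ends of the path at ωB97M-V/def2-TZVP//B3LYP-D3(BJ)/def2-SVP in the gas phase.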